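`Fc1cccc([N:6]=[N+:2]=[N-:9])c1.C[C:8](C)=[CH2:5]`

Two bonds have to be made here: N6-C5 forms and N9-C8 forms, and nothing is broken outright. The partners are the aryl azide `Fc1cccc([N:6]=[N+:2]=[N-:9])c1` and the alkene `C[C:8](C)=[CH2:5]`. N6 is the azide nitrogen that carries the fluorophenyl ring, N2 is the middle nitrogen and N9 is the terminal one. In the alkene, C5 is the methylene end and C8 carries the two methyl groups. So the aryl-bearing nitrogen joins the methylene carbon, and the terminal nitrogen joins the carbon with the two methyl groups. C5-C8 drops to a single bond, N6-N2 drops to a single bond, and the product is `C[C:8]1(C)[N:9]=[N:2][N:6](c2cccc(F)c2)[CH2:5]1`. At the saddle point the reacting atoms N6, N2, N9, C8 and C5 form a ring of five atoms.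

The saddle point and the minima on both sides of it were optimised at B3LYP-D3(BJ)/def2-SVP, and every other level named below is a single point on those structures. What I want to know as somebody who reads such papers is plain. How high is the barrier at the level that found the structures? What do the other levels give for it? How much energy does ring closure release at each of them?

A word on the convention comes before any energy: unless something else is named, an energy here is an electronic energy at B3LYP-D3(BJ)/def2-SVP in the gas phase, and a barrier is counted from the separated molecules.

For the climb from azide and alkene to the saddle point, keeping the structures of the saddle point and of the minima on both sides as B3LYP-D3(BJ)/def2-SVP gave them, the barrier in electronic energy above the separated molecules in the gas phase is 14.8 kcal/mol at B3LYP-D3(BJ)/def2-SVP, 21.6 kcal/mol at B3LYP/def2-SVP and 18.0 kcal/mol at PBE0-D3(BJ)/def2-TZVP.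

Now the reaction energies, in the same order of levels. The geometry's own level yields a reaction energy in electronic energy between the separate, relaxed molecules of the two sides at B3LYP-D3(BJ)/def2-SVP in the gas phase that comes to -29.4 kcal/mol. Next comes a reaction energy in electronic energy between the separate, relaxed molecules of the two sides at B3LYP/def2-SVP//B3LYP-D3(BJ)/def2-SVP in the gas phase that comes to -22.6 kcal/mol. The third calculation has a reaction energy in electronic energy between the separate, relaxed molecules of the two sides at PBE0-D3(BJ)/def2-TZVP//B3LYP-D3(BJ)/def2-SVP in the gas phase that comes to -32.1 kcal/mol.

That leaves the shifts of the barrier against the geometry's own level. As computed, going from B3LYP-D3(BJ)/def2-SVP to B3LYP/def2-SVP//B3LYP-D3(BJ)/def2-SVP, in electronic energy in the gas phase, raises the barrier, counted from the separated molecules, by 6.8 kcal/mol. For the remaining level, going from B3LYP-D3(BJ)/def2-SVP to PBE0-D3(BJ)/def2-TZVP//B3LYP-D3(BJ)/def2-SVP, in electronic energy in the gas phase, raises the barrier, counted from the separated molecules, by 3.2 kcal/mol.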